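`[H]/N=[C:3](\[C:4]#[N:2])[CH:6]=O`

Student: In this rearrangement the formyl group ends up on the nitrile nitrogen. How does it get there, and what does the trip cost?

Tutor: Start with the ring of atoms in which the bonds change. It has four members: C3, C4, N2 and C6. In the reactant `[H]/N=[C:3](\[C:4]#[N:2])[CH:6]=O` three of its sides are already bonds. C3 is the imine carbon, and it carries both the cyano group, through C4, and the formyl carbon C6. C4 is joined to N2 by the triple bond of the cyano group. The fourth side, between C6 and N2, is open. In the product `N=[C:3]=[C:4]=[N:2][CH:6]=O` the formyl carbon sits on N2, and C3 no longer holds it.

Read the changes off the two drawings. C6-N2 forms. C3-C6 breaks. Along the chain that stays, C3-C4 rises to a double bond and C4-N2 drops to a double bond, so that the product has a row of cumulated double bonds running from the imine nitrogen through C3 and C4 to N2. The formyl group itself keeps its oxygen and its hydrogen throughout; only its point of attachment moves.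

That leaves several things open, and the drawings cannot settle them. Where on the way does the transition state lie? How long are the two bonds of C6 there? At that point, which of the two has come further? And how high is the barrier?

Two conventions before any number. On energies, what follows is electronic energy at B3LYP-D3(BJ)/def2-SVP in the gas phase wherever nothing else is named, with each barrier counted from the minimum at the reactant end of the path. On bonding, the bond orders are of Wiberg's kind, in the IAO basis.

Now follow C6. Look at its distance to N2, the atom it is heading for, and at its bond to C3, the atom it must leave. In the calculation, at 2% of the stretch of the path in which the bonds change the electronic energy at B3LYP-D3(BJ)/def2-SVP in the gas phase is 20.3 kcal/mol above the minimum at the reactant end of the path, with C6-N2 at 2.77 Å (bond order 0.03), C3-C6 at 1.56 Å (0.87).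

Next, go on to the top of the path and look at the same two contacts again, now that C6 stands between its old partner and its new one. As for the place of that top, the transition state lies at 60% of the stretch of the path in which the bonds change. There, at 60% of the stretch of the path in which the bonds change the electronic energy at B3LYP-D3(BJ)/def2-SVP in the gas phase is 75.9 kcal/mol above the minimum at the reactant end of the path, with C6-N2 at 1.90 Å (bond order 0.40), C3-C6 at 2.14 Å (0.31). Compare for yourself the two lengths and the two bond orders with those of the point you saw before.

Is this top nearer in character to one end of the path or the other? On that question, judged by how far the bond changes have come, the transition state is central. And does anything interrupt the journey of the formyl group? According to the computed profile, the path has a single stage.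

Now the question about the two bonds of C6. The bond orders speak here: at the transition state, C3-C6 is further along than C6-N2.

Last, the cost you asked about. The path itself has a barrier in electronic energy above the minimum at the reactant end of the path at B3LYP-D3(BJ)/def2-SVP in the gas phase that comes to 75.9 kcal/mol. A single-point energy on the same geometries yields a barrier in electronic energy above the minimum at the reactant end of the path at ωB97M-V/def2-TZVP//B3LYP-D3(BJ)/def2-SVP in the gas phase that comes to 78.0 kcal/mol.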